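I start with what is drawn. The reactant is `N#[C:8][CH2:4][NH:7][C:9](N)=[CH2:1]`. C9 carries an amino group, the terminal methylene C1 through a double bond, and the nitrogen N7. N7 bears one hydrogen and the methylene C4. C4 holds the cyano group through its carbon C8. So the cyano group sits three atoms away from C1, along C4, N7 and C9.

Now the product, `N#[C:8][CH2:1]/[C:9](N)=[NH+:7]\[CH2-:4]`. The cyano carbon C8 is on C1. C4 is left as a methylene with a formal negative charge, next to N7, which now has a formal positive charge and a double bond to C9. I write down the changes. C1-C8 forms. C4-C8 breaks. The bond C9-C1 drops to a single bond. The cyano group moves from one end of the chain to the other in this one step.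

Which atoms take part at the saddle point? C1, C9, N7, C4 and C8. At the transition state the reacting atoms form a ring of five atoms.

The geometries come next. The saddle point and the minima on both sides were optimised at B3LYP-D3(BJ)/def2-SVP. Every other level is a single point on those geometries.

My questions are these. How high is the barrier at the geometry's own level? What does the number become when the dispersion term is left out? What does it become at ωB97M-V/def2-TZVP? And where does the product end lie against the reactant end?

Before any energy I fix the convention: barriers are counted from the minimum at the reactant end of the path; unless something else is named they are given in electronic energy, in the gas phase, at B3LYP-D3(BJ)/def2-SVP.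

The barriers come before anything else, and the calculation finds that on the geometries optimised at B3LYP-D3(BJ)/def2-SVP, the saddle point's and those of the minima on both sides, the barrier in electronic energy above the minimum at the reactant end of the path in the gas phase comes to 44.0 kcal/mol at B3LYP-D3(BJ)/def2-SVP, 44.6 kcal/mol at B3LYP/def2-SVP and 51.2 kcal/mol at ωB97M-V/def2-TZVP.

Now the reaction energies, in the same order of levels. The geometry's own level yields a reaction energy in electronic energy between the minima at the two ends of the path at B3LYP-D3(BJ)/def2-SVP in the gas phase that comes to 31.5 kcal/mol. With the dispersion term left out there is a reaction energy in electronic energy between the minima at the two ends of the path at B3LYP/def2-SVP//B3LYP-D3(BJ)/def2-SVP in the gas phase that comes to 31.5 kcal/mol. The third level has a reaction energy in electronic energy between the minima at the two ends of the path at ωB97M-V/def2-TZVP//B3LYP-D3(BJ)/def2-SVP in the gas phase that comes to 37.3 kcal/mol.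

Then the shifts of the barrier against the geometry's own level. As for the dispersion term, at B3LYP-D3(BJ)/def2-SVP, in electronic energy, the D3(BJ) dispersion term moves the barrier, counted from the minimum at the reactant end of the path, by 0.7 kcal/mol, which counts as about the same. As for the third level, in electronic energy in the gas phase, the change from B3LYP-D3(BJ)/def2-SVP to ωB97M-V/def2-TZVP//B3LYP-D3(BJ)/def2-SVP raises the barrier, counted from the minimum at the reactant end of the path, by 7.2 kcal/mol.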